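`C[S@@:6](=[N:8]S(=O)(=O)c1ccoc1)[C:9](C)(C)[CH3:7]`

Sulfur S6 carries a methyl group, the tert-butyl group through C9, and a double bond to N8; N8 in turn carries the sulfonyl group with its furan ring. C7 is one methyl carbon of that tert-butyl group, and H7 is one of its hydrogens. So H7 sits on the carbon next to C9, and C9 sits on S6.

The reaction as drawn: `C[S@@:6](=[N:8]S(=O)(=O)c1ccoc1)[C:9](C)(C)[CH3:7]>>C[S:6][NH:8]S(=O)(=O)c1ccoc1.C[C:9](C)=[CH2:7]`.

As drawn, from left to right, this step is a syn elimination of a sulfilimine over five centres, the nitrogen taking the beta hydrogen, giving an alkene and a sulfenamide.

Reading the two sides: H7-N8 forms, H7-C7 breaks, C9-S6 breaks, S6-N8 drops to a single bond, and C7-C9 rises to a double bond. On the product side, S6 keeps its methyl group and its link to N8, and N8 holds the former H7 and the sulfonyl group; C9 and C7 leave as the alkene.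

The forecaster pictured H7 moving from C7 to N8 in a single motion while C9-S6 let go. The event should then pass through one transition state and run in a single stage. That transition state should sit roughly midway between reactant and product. The forecaster reasoned that H7-C7 should start to break slightly ahead of H7-N8 forming. It reasoned that the sulfonyl group on N8 would still leave that nitrogen able to take up a hydrogen. The forecaster judged the cyclic arrangement of S6, N8, C9, C7 and H7 accessible and expected a barrier somewhat below the range of the corresponding sulfoxides.

Time to walk the path. The setting, unless another is named: electronic energy, B3LYP-D3(BJ)/def2-SVP, the gas phase, with a barrier measured from the minimum at the reactant end of the path. The charges are IAO charges and the bond orders are of Wiberg's kind, in the IAO basis.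

Start with the bonds on H7 and with C9-S6: the point at 25% of the stretch of the path in which the bonds change has an electronic energy at B3LYP-D3(BJ)/def2-SVP in the gas phase of 9.0 kcal/mol above the minimum at the reactant end of the path, with 1.99 Å for H7-N8 (bond order 0.07), 1.11 Å for H7-C7 (0.87), 2.18 Å for C9-S6 (0.65).

Where does the transition state lie? The transition state is reached at 70% of the stretch of the path in which the bonds change.

Look again at H7 and C9: the point at 70% of the stretch of the path in which the bonds change has an electronic energy at B3LYP-D3(BJ)/def2-SVP in the gas phase of 17.2 kcal/mol above the minimum at the reactant end of the path, with 1.46 Å for H7-N8 (bond order 0.34), 1.27 Å for H7-C7 (0.55), 2.59 Å for C9-S6 (0.29).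

The blind forecast that the transition state would be central holds: early or late is judged here by the bond orders: on average the three forming and breaking bonds have come 49% of their way at the transition state (early under 40%, late over 60%), which makes it central; the place on the way, in per cent of the stretch, is a second measure.

Do H7-C7 and H7-N8 change together or one after the other? The blind forecast that H7-C7 would change before H7-N8 along the path does not hold: along the path H7-C7 and H7-N8 change together. At H7 itself, H7-C7 and H7-N8 are about equally far along at the transition state. At S6, at the transition state, C9-S6 is further along than H7-N8.

On the shape of the path, the blind forecast that the path would run in one stage holds: the path runs in one stage.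

How high is the saddle point? The calculation gives a barrier that comes to 30.5 kcal/mol in electronic energy above the minimum at the reactant end of the path at ωB97M-V/def2-TZVP//B3LYP-D3(BJ)/def2-SVP in the gas phase. The path's own profile has a barrier that comes to 17.2 kcal/mol in electronic energy above the minimum at the reactant end of the path at B3LYP-D3(BJ)/def2-SVP in the gas phase. The blind forecast of 26.0 kcal/mol for the barrier in electronic energy above the minimum at the reactant end of the path at B3LYP-D3(BJ)/def2-SVP in the gas phase came out 8.8 kcal/mol too high.

From the point at 70% of the stretch of the path in which the bonds change, the energy has 27.5 kcal/mol yet to fall to the minimum at the product end of the path. The step has a -10.3 kcal/mol reaction energy in electronic energy between the minima at the two ends of the path at B3LYP-D3(BJ)/def2-SVP in the gas phase. A basis as small as def2-SVP describes oxidised sulfur poorly. This step's reaction energy is better taken from ωB97M-V/def2-TZVP, which on the same geometries gives -1.5 kcal/mol.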